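Which bonds change in the step `C[N:7](C)[C:3][CH2:1]C(F)(F)F>>C[N:7](C)/[CH:3]=[CH:1]/C(F)(F)F`, how high is its barrier, and what is to be allowed for on a next step of its class?

The reacting carbon C3 carries the dimethylamino group through N7, and its neighbour C1 carries the trifluoromethyl group and two hydrogens, one of them named H1. As drawn, from left to right, this step is a 1,2-shift of hydrogen in a singlet carbene.

The carbene centre is C3: as drawn it has two bonds, one to N7 and one to C1, and it bears no hydrogen. N7 bears two methyl groups besides its bond to C3. C1 is a methylene carbon that stands between C3 and the carbon of the trifluoromethyl group. No atom in either drawing has a formal charge, neither drawing holds a ring, and both drawings hold the same atoms, so reactant and product are isomers.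

One bond forms and one breaks. H1-C3 forms, a new bond to the carbene centre. H1-C1 breaks. The hydrogen H1 thus passes between two directly bonded carbons, and no other atom changes its neighbours. C1-C3, a single bond in the reactant, rises to a double bond. N7-C3 is drawn as a single line on both sides of the arrow. The bonds inside the trifluoromethyl group and the two methyl groups are the same on both sides as well. In the product, an alkene, C3 bears N7, the former H1 and the double bond to C1, while C1 bears one hydrogen, the trifluoromethyl group and that double bond.

Counted from the reactant at its lowest located minimum: electronic energies, gas phase, geometries from B3LYP-D3(BJ)/def2-SVP throughout. From B3LYP/def2-SVP to B3LYP-D3(BJ)/def2-SVP this step's barrier goes from 31.4 kcal/mol to 31.6 kcal/mol: by +0.2 kcal/mol. Over 117 steps of the class, computed alike, that change has a median of +0.3 kcal/mol; its middle eight tenths run from 0.0 kcal/mol to +1.3 kcal/mol: this step lies inside that span. The class's median move, +0.3 kcal/mol, is small: what counts on a next step of this class computed alike is the allowance: the barrier at B3LYP/def2-SVP with the median added came within 1.0 kcal/mol of the barrier at B3LYP-D3(BJ)/def2-SVP in eight of ten or more of these steps. For this step too the sum came within the allowance: 31.7 kcal/mol, 0.1 kcal/mol from its barrier at B3LYP-D3(BJ)/def2-SVP; taken as it is, the barrier at B3LYP/def2-SVP misses that at B3LYP-D3(BJ)/def2-SVP by 0.2 kcal/mol; this step is itself among the 117 steps counted.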